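Bonds made and broken, by atom label, in this one: `C[C@@H:4]1[O:2][CH:6]=[C:3]1c1ccoc1>>C/[CH:4]=[C:3](\c1ccoc1)[CH:6]=[O:2]`. As drawn, from left to right, this step is a four-electron ring opening of a 2H-oxete.

The left side is a four-membered ring built from O2, C4, C3 and C6, with a double bond between C6 and C3. The right side is an open chain, an unsaturated aldehyde: C6 is the aldehyde carbon, O2 is its oxygen, and C3 and C4 are the two carbons of its alkene.

O2-C4 breaks, and the ring is gone with it. No new pair of atoms is joined on the product side; what is new there is bond type. O2-C6 rises to a double bond. C3-C4 rises to a double bond. C6-C3 drops to a single bond.

C4 carries a methyl group and a hydrogen, and it is a stereocentre in the drawn reactant; in the product it is an alkene carbon and the stereocentre is gone. C3 carries a furan ring, joined through the ring carbon beta to the furan oxygen. C6 carries one hydrogen. The product as drawn has the methyl group and the furan ring cis across C3-C4.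

Throughout this class one molecule becomes another; for both reaction energies the reactant side's energy is taken off the product side's: a difference between the reactant and the product, each at its lowest located minimum; everything here is at B3LYP-D3(BJ)/def2-SVP in the gas phase, the geometries and harmonic frequencies too. The correction of this step is -0.5 kcal/mol: its reaction energy is -26.6 kcal/mol in electronic energy and -27.1 kcal/mol with zero-point energy. The correction is a change in zero-point energy, the energy that every vibration keeps even at absolute zero: no molecule is gained or lost here, so the correction reflects stiffer or softer vibrations, not more or fewer of them. Over all 14,077 computed steps in which one molecule becomes another, whatever their class, none larger than 26 non-hydrogen atoms, the corrections have their median at 0.0 kcal/mol; -0.9 kcal/mol to +1.8 kcal/mol holds four in five; for any such step of a class not counted here the electronic reaction energy stands as the estimate; margin 1.8 kcal/mol. In this one class 319 steps are counted: median correction -0.5 kcal/mol, four fifths of them between -0.9 kcal/mol and -0.2 kcal/mol; this step's own correction lies inside that range. With the class known, take 0.5 kcal/mol off a further step's electronic reaction energy to get the one with zero-point energy, with a margin of 0.4 kcal/mol, as far as that range reaches from the median; it is the correction's spread that the margin measures: how accurate the reaction energy is at this level is another matter. Here the rule by the count of molecules leaves -26.6 kcal/mol as it stands, and the calculation gives -27.1 kcal/mol: a gap of 0.5 kcal/mol, inside that rule's margin of 1.8 kcal/mol. With the class's median, -26.6 kcal/mol less 0.5 kcal/mol, the estimate for this step, -27.1 kcal/mol, meets the computed value to the tenth; here the class's rule comes nearer.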